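The fused bicycle, its ether arm, the fluorophenyl ring on the six-membered ring and every ring fluorine stay the same on both sides of this step, and the molecule is drawn thus: `Fc1c(-c2nn[cH:5][c:10]3n2n[c:3]([O:8]Cc2n(ncn2)C)[c:6]3-[c:2]2[c:7]([F:9])ccc[c:1]2[F:4])cccc1`. The moving part is the bond C6-C2, which joins the five-membered ring of the bicycle to the difluorophenyl ring. No bond forms or breaks: this is the passage of two linked aromatic rings through a common plane. A sound answer reads the neighbourhood of that bond first. Of the four atoms beside the axis, C1 bears a fluorine, C7 bears a fluorine, C3 bears an ether oxygen and C10 belongs to a fused ring. O8 leads through a methylene group to a five-membered ring with three nitrogens, and H5 sits on the carbon next to C10 in the six-membered ring. Behind both energies and geometries stands OrbMol v2 (a neural network potential).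

The forecaster, given only the drawing and the motion, saw that every ortho site on the phenyl ring was occupied and judged that the flat form must be crowded. In that form O8 was pressed against F9, which the forecaster took for the worst contact, a steric clash joined by repulsion between lone pairs, while H5 met F4 on the other edge in a contact thought tight but mildly attractive. Two things seemed to soften the barrier: the five-membered ring splayed its outer bonds apart, opening the gaps beyond those of two joined six-membered rings, and the small fluorines, the ring angles and the oxygen substituent could give way in the transition state. The symmetry of the phenyl ring made both flat forms equivalent, which left the forecaster with a single barrier height, and the conjugation gained near planarity was expected to repay only a little of the strain. The forecaster therefore settled on a moderate barrier, well below that of a locked atropisomer. The minimum was pictured as strongly twisted yet short of perpendicular, with the splay and the small fluorines allowing some conjugation and the contact between H5 and fluorine encouraging a slight lean.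

The calculation follows the turn through its three points. Before the turn the twist of one ring against the other is about 50°, at the transition state 0°, after the turn about 50°. The guess for the twist at the start, 61°, lay about 11° too wide. The dihedral angle C3-C6-C2-C1 is 180° in the transition structure. At the transition state C3 faces C7 and C10 faces C1. The forecast named two contacts, and the calculation puts figures on them. At the transition state, where C3 meets C7, O8···F9 is down to 2.38 Å. On the edge where C10 faces C1, the closest contact at the transition state is H5···F4 at 1.93 Å. The hinge itself answers as well. C6-C2 runs from 1.47 Å before the turn to 1.50 Å at the transition state and to 1.47 Å after the turn. The angle C3-C6-C2 passes from 128° through 128° in the transition structure to 129°. Energy comes last. Barriers count from the starting minimum, as gas-phase electronic energy. The turn costs a climb of 13.1 kcal/mol to the saddle point. The path began from a single initial conformer. For the barrier the forecast was 11.0 kcal/mol, 2.1 kcal/mol too low. The potential was fitted to ωB97M-V in def2-TZVPD. The end minus the start comes to 0.2 kcal/mol, and the two count as level. One ring is symmetric about the axis in the drawing, so a turn in the opposite sense brings equivalent atoms together; it was not computed.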